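Notes to self on the forecast-versus-calculation case for this cycloaddition. What the forecaster could see: the two drawn reactants, the product, the list of bonds that change, and the level and medium asked about. What it could not see: any length, bond order or energy from the calculation.

The structures as drawn. The reaction is `[CH:1]#[N+:9][O-:4].O=C1CC[CH:3]=[C:7]1Br>>O=C1CC[C@@H:3]2[CH:1]=[N:9][O:4][C@:7]12Br`. Partner A is `[CH:1]#[N+:9][O-:4]`, which bears C1, O4 and N9, and partner B is `O=C1CC[CH:3]=[C:7]1Br`, which bears C3 and C7. Partner A is a chain of three heavy atoms, with a formal positive charge on N9 and a formal negative charge on O4. Partner B is a five-membered ring ketone whose ring double bond is C3-C7; C7 carries the bromine and sits next to the carbonyl carbon, and C3 carries a hydrogen. In the product `O=C1CC[C@@H:3]2[CH:1]=[N:9][O:4][C@:7]12Br` C1-C3 is a new bond and O4-C7 is a new bond, so a second five-membered ring is fused onto the carbocycle.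

Now the forecast, shortened. The forecaster reasoned that the carbonyl group pulls electron density out of the ring double bond and makes C3 the electrophilic end. It mistook the carbon terminus of partner A for the more nucleophilic one, which in a nitrile oxide is the oxygen, and so thought that the contact of C1 with C3 should be the strong one. C1-C3 was therefore expected to be the shorter of the two forming bonds at the transition state. The forecaster argued that C7 bears bromine and is on the way to a quaternary centre, so O4-C7 should stay longer. On the barrier, the forecaster judged additions of this kind onto an alkene next to a carbonyl group to be easy. It reasoned that the bromine at C7, the quaternary carbon to be built and a starting complex that is already stabilised would push the barrier back up somewhat. For the position of the transition state, the forecaster argued that both forming bonds should still be much longer than in the product, and that an energy-releasing addition should have its saddle point shifted toward the reactants.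

Then the calculation, geometry before energy. The reacting atoms form a ring of five at the saddle point. For the carbon-carbon contact the optimised saddle point has a C1-C3 distance of 2.09 Å at the transition state; the forecast of 2.12 Å for C1-C3 was 0.03 Å too long, which counts as a hit. The oxygen end shows an O4-C7 distance of 2.53 Å, and here the forecast of 2.42 Å for O4-C7 was 0.11 Å too short, which counts as a hit. For reference, the finished ring has a C1-C3 distance of 1.50 Å at the product end of the path and an O4-C7 distance of 1.42 Å.

How far have the bonds come? A convention to keep in mind: charges are IAO charges and bond orders are Wiberg bond orders in the IAO basis, at B3LYP-D3(BJ)/def2-SVP. C1-C3 stands at 36% of its change in bond order at the transition state, and O4-C7 stands at 16% of its change in bond order. The two forming bonds have made 26% of their change in bond order on average. On where the saddle point lies along the path, the blind forecast that the transition state would be early holds: the transition state is early.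

The cost of reaching that geometry splits between the two partners: the electronic distortion energy of partner B at B3LYP-D3(BJ)/def2-SVP in the gas phase, 6.4 kcal/mol, is smaller than that of partner A, 16.9 kcal/mol. Against this stands an electronic interaction energy of -13.1 kcal/mol between the two distorted partners at the transition state at B3LYP-D3(BJ)/def2-SVP in the gas phase.

Finally the energies along the path. Convention for these: the level is B3LYP-D3(BJ)/def2-TZVP//B3LYP-D3(BJ)/def2-SVP in the gas phase and the energies are given in electronic energy, unless something else is named; a barrier is counted from the complex of the two partners. The two ends of the path are separated by a reaction energy of -26.3 kcal/mol in electronic energy between the minima at the two ends of the path at B3LYP-D3(BJ)/def2-TZVP//B3LYP-D3(BJ)/def2-SVP in the gas phase. With the other functional I find a barrier in electronic energy above the complex of the two partners at M06-2X/def2-TZVP//B3LYP-D3(BJ)/def2-SVP in the gas phase that comes to 24.8 kcal/mol. The climb from the complex to the saddle point is a barrier in electronic energy above the complex of the two partners at B3LYP-D3(BJ)/def2-TZVP//B3LYP-D3(BJ)/def2-SVP in the gas phase that comes to 19.3 kcal/mol. The blind forecast of 12.0 kcal/mol for the barrier in electronic energy above the complex of the two partners at B3LYP-D3(BJ)/def2-TZVP//B3LYP-D3(BJ)/def2-SVP in the gas phase was 7.3 kcal/mol too low. For steps of this kind the more reliable ωB97M-V/def2-TZVP puts the reaction energy about 12 kcal/mol lower than B3LYP-D3(BJ)/def2-TZVP does, which would make it about -38 kcal/mol for this step.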